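`C/[N:6]=[C:8](\C)[O:2][c:4]1cccc(F)c1`

Look for C4-N6 and C4-O2, the bonds to be made and broken, in `C/[N:6]=[C:8](\C)[O:2][c:4]1cccc(F)c1>>C[N:6]([C:8](C)=[O:2])[c:4]1cccc(F)c1`. As drawn, from left to right, this step is a Chapman rearrangement.

The reactant is an aryl imidate. C8 is the central carbon, with three neighbours: a methyl group, O2 through a single bond and N6 through a double bond. N6 carries one methyl group of its own, and as drawn that methyl group and the one on C8 stand on the same side of the C8-N6 double bond. O2 has two neighbours, C8 and C4. C4 belongs to a six-membered benzene ring and has no hydrogen; its neighbours are O2 and two ring carbons. The ring carries one substituent besides O2, a fluorine atom meta to C4, with one ring carbon between the two. Neither structure has a formal charge on any atom, and the two structures are isomers.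

Four bonds change, and all of them lie among C4, O2, C8 and N6. C4-O2 breaks and C4-N6 forms, which gives the ring carbon C4 a nitrogen neighbour in place of its oxygen neighbour. O2-C8 rises to a double bond, and C8-N6 drops to a single bond. What is new in the product is a tertiary amide: C8 is now a carbonyl carbon, and N6 bears three carbons, namely C8, C4 and its methyl group. The two methyl groups, the fluorine atom and the other five ring carbons keep the neighbours they have in the reactant.

B3LYP-D3(BJ)/def2-SVP for energies, geometries and harmonic frequencies alike, an ideal gas at 298.15 K and 1 atm; in this class one molecule passes through the saddle point, and barriers count from the reactant at its lowest located minimum. From electronic to Gibbs free energy a barrier adds three changes: zero-point energy, thermal enthalpy, and entropy times minus the temperature. In electronic energy 39.7 kcal/mol, in free energy 39.1 kcal/mol: this reaction's correction comes to -0.6 kcal/mol. 127 reactions counted for the class: a median correction of -1.0 kcal/mol, four in five between -1.7 kcal/mol and -0.5 kcal/mol; here it lies inside that range. Taking 1.0 kcal/mol off the electronic barrier of each of these reactions gave the one in free energy to within 0.7 kcal/mol in at least four cases in five: the margin to keep. What the median correction gives here, 38.7 kcal/mol, misses the computed 39.1 kcal/mol by 0.4 kcal/mol: inside the margin.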